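In `[CH2:5]=[CH:4][CH2:2][O:9][c:12]1[cH:8][cH:10][c:3](-c2ccc(Cl)cc2)[cH:6][cH:13]1` the oxygen O9 sits on the ring carbon C12 and carries an allyl chain: the methylene carbon C2 is bonded to O9, C2 is joined to C4, and C4 is double-bonded to the terminal carbon C5. Next to C12 stands the ring carbon C8, which bears a hydrogen. C10 links C8 to C3, and C3, opposite C12 in the ring, carries the chlorophenyl group. C13 and C6 complete the ring. In `[CH2:2]=[CH:4][CH2:5][C@H:8]1[CH:10]=[C:3](c2ccc(Cl)cc2)[CH:6]=[CH:13][C:12]1=[O:9]` the allyl chain is attached through C5 to C8, and C12 is a carbonyl carbon.

The step is a Claisen rearrangement. C8-C5 forms and O9-C2 breaks. C12-O9 rises to a double bond, C2-C4 rises to a double bond, and C4-C5 drops to a single bond. In the ring, C8-C12 drops to a single bond and C8-C10 drops to a single bond, while C10-C3 and C6-C13 rise to double bonds. At the transition state the six atoms O9, C2, C4, C5, C8 and C12 form a chair-shaped ring.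

The forecaster reasoned that giving up the aromatic ring would be the main cost. The forecaster reasoned that the chlorophenyl group would alter the barrier only slightly, being attached to neither reacting carbon. The forecaster inferred a figure for the barrier from these two thoughts. The forecaster argued that O9-C2 would be weaker and more polar than the forming C8-C5 bond. It reasoned that C8 would resist pyramidalisation and that C8-C5 would therefore stay long. It expected O9-C2 to run ahead of C8-C5 as a result. With O9-C2 stretched and C8-C5 still long, the transition state should lie near the middle of the path. The forecaster assumed that the two changes would belong to one stage with no intermediate.

For the energies from here on, barriers are counted from the minimum at the reactant end of the path; unless something else is named they are given in electronic energy, in the gas phase, at B3LYP-D3(BJ)/def2-SVP. The charges are IAO charges and the bond orders are of Wiberg's kind, in the IAO basis.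

The two bonds to watch along the path are O9-C2 and C8-C5. 26% into the stretch of the path in which the bonds change, the electronic energy at B3LYP-D3(BJ)/def2-SVP in the gas phase stands at 26.5 kcal/mol above the minimum at the reactant end of the path; C8-C5 is 2.47 Å long (bond order 0.12), O9-C2 is 1.81 Å long (0.64).

Where does the saddle point lie? The transition state comes at 54% of the stretch of the path in which the bonds change. For the height of that point, the calculation gives a barrier of 34.0 kcal/mol in electronic energy above the minimum at the reactant end of the path at B3LYP-D3(BJ)/def2-SVP in the gas phase. A second level of theory gives a barrier of 40.0 kcal/mol in electronic energy above the minimum at the reactant end of the path at ωB97M-V/def2-TZVP//B3LYP-D3(BJ)/def2-SVP in the gas phase. The blind forecast of 33.0 kcal/mol for the barrier in electronic energy above the minimum at the reactant end of the path at B3LYP-D3(BJ)/def2-SVP in the gas phase lies 1.0 kcal/mol under the calculated value and counts as a hit. Regarding the position of the saddle point, the blind forecast that the transition state would be central holds: judged by how far the bond changes have come, the transition state is central.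

Do the two bonds change together or one after the other? O9-C2 is half changed at 38% of the stretch of the path in which the bonds change; C8-C5 is half changed at 62% of that stretch. O9-C2 is further along than C8-C5 at the transition state. On the sequence, the blind forecast that O9-C2 would change before C8-C5 along the path holds: along the path O9-C2 changes before C8-C5.

Beyond the saddle point the same two bonds remain to be read. 77% into the stretch of the path in which the bonds change, the electronic energy at B3LYP-D3(BJ)/def2-SVP in the gas phase stands at 29.3 kcal/mol above the minimum at the reactant end of the path; C8-C5 is 1.93 Å long (bond order 0.66), O9-C2 is 2.36 Å long (0.10). For the path as a whole, the blind forecast that the path would run in one stage holds: the path has a single stage.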